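I start with the bonds to be made in `Br[C:9]#[N+:2][O-:4].C1C[CH:8]=[C:7](C2OCCO2)C1>>Br[C:9]1=[N:2][O:4][C@@:7]2(C3OCCO3)CCC[C@@H:8]12`: C9-C8 forms and O4-C7 forms. I call this path 1. The same two molecules can also join with the pairing crossed, and that is path 2, `Br[C:9]#[N+:2][O-:4].C1C[CH:8]=[C:7](C2OCCO2)C1>>Br[C:9]1=[N:2][O:4][C@H:8]2CCC[C@@:7]12C1OCCO1`: here C9-C7 forms and O4-C8 forms.

I read the partners next. The first is `[O-:4][N+:2]#[C:9]Br`. It has a chain of three atoms, C9, N2 and O4, with bromine on C9, a formal positive charge on N2 and a formal negative charge on O4. The second is `[CH:8]1=[C:7](C2OCCO2)CCC1`. It has a five-membered carbon ring with a double bond between C8 and C7. C8 carries one hydrogen. C7 carries a second five-membered ring with two oxygens in it.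

On both paths two bonds form, and no atom leaves. C8-C7 drops to a single bond. The drawing has C9-N2 as a triple bond on the left and as a double bond on the right. Each product holds a new five-membered ring of C9, N2, O4, C7 and C8, fused to the carbon ring.

So the fork is a matter of pairing. On path 1, O4 goes to C7, the carbon with the oxygen-bearing ring, and C9 goes to C8. On path 2, C9 goes to C7 and O4 goes to C8.

Two questions are open. Which pairing comes to the lower barrier, and by how much? What differs between the two transition states?

I follow both paths up to the saddle point. At the transition state of each path, the reacting atoms form a ring of five atoms. The bond orders are of Wiberg's kind, in the IAO basis and the charges are IAO charges, at B3LYP-D3(BJ)/def2-SVP. Where along each path does the transition state stand? The transition state is early in both paths.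

Now I need the heights. Here the level is ωB97M-V/def2-TZVP//B3LYP-D3(BJ)/def2-SVP in the gas phase, energies are told in electronic energy and a barrier is measured from the separated molecules, save where something else is named. I set the two saddle points side by side: from path 2 to path 1 the barrier in electronic energy above the separated molecules at ωB97M-V/def2-TZVP//B3LYP-D3(BJ)/def2-SVP in the gas phase goes down by 1.2 kcal/mol, from 9.0 kcal/mol to 7.8 kcal/mol. On these two heights, path 1 is favoured over path 2, of the paths computed.

Now I turn to the transition states themselves. How far have the new bonds come, and how do the chain ends compare? The two paths are about the same in the mean share of their change in bond order that the two forming bonds have made, the charge on C9 and the charge on O4, all at the transition state. I leave that there and look for what differs.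

How evenly is each path making its two new bonds? The synchronicity at the transition state of path 2, 0.92, is larger than that at the transition state of path 1, 0.83.

Next I take the charges on the two carbons of the old double bond. Path 1 shows a charge of -0.15 e on C8 at the transition state of path 1 and a charge of 0.01 e on C7. Path 2 shows a charge of -0.10 e on C8 at the transition state of path 2 and a charge of -0.03 e on C7.

Then I go on to the products. One has oxygen on the carbon with the oxygen-bearing ring, and the other has C9 there. Set side by side, the reaction energy in electronic energy between the separate, relaxed molecules of the two sides at ωB97M-V/def2-TZVP//B3LYP-D3(BJ)/def2-SVP in the gas phase on path 1, -65.3 kcal/mol, is lower than that on path 2, -63.8 kcal/mol.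

Last, I return to the barriers, this time from the method behind the optimised geometries: the barrier in electronic energy above the separated molecules at B3LYP-D3(BJ)/def2-SVP in the gas phase on path 2, 3.4 kcal/mol, and that on path 1, 2.6 kcal/mol, are about the same.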